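When one halogen changes its place or its element on a phenyl ring that sits outside the reacting atoms, what at the saddle point of this ring closure changes with it?

A sceptic begins with what is drawn. Take the 3-chlorophenyl member: `C[N+:8](=[CH2:1])[CH2-:2].Clc1cccc([C:3]#[CH:5])c1>>C[N:8]1[CH2:1][CH:5]=[C:3](c2cccc(Cl)c2)[CH2:2]1`. One partner, `[CH2:1]=[N+:8]([CH2-:2])C`, has a formally positive nitrogen, N8, bonded to a methyl group and to the two methylene carbons C1 and C2. C1 is drawn with a double bond to N8, and C2 carries the formal negative charge. The other partner, `[CH:5]#[C:3]c1cccc(Cl)c1`, is a terminal alkyne: C5 bears the hydrogen and C3 bears the aryl ring. Two bonds form, C1-C5 and C2-C3. No atom leaves. C1-N8 drops to a single bond. C5-C3, drawn triple in the alkyne, is drawn double in the product, `C[N:8]1[CH2:1][CH:5]=[C:3](c2cccc(Cl)c2)[CH2:2]1`. That product has a ring of five atoms, running N8, C1, C5, C3, C2 and back to N8, and the aryl ring hangs from C3. All five members share this scheme, and in each of them the reacting atoms form a ring of five atoms at the transition state.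

What, then, differs? Only the group on C3. It is a phenyl ring with one halogen in every member, and the halogen is never bonded to a reacting atom. The members fall into three groups by its place. In the 2-fluorophenyl member, `[CH:5]#[C:3]c1ccccc1F`, the fluorine stands on the ring carbon next to the one bonded to C3. In the 3-chlorophenyl and 3-fluorophenyl members, one ring carbon lies between the halogen and the carbon bonded to C3. In the 4-bromophenyl and 4-chlorophenyl members, as in `C#Cc1ccc(Br)cc1`, the halogen stands directly across the ring from that carbon. Sorted by element instead, there are two fluorine members, two chlorine members and one bromine member. Both sortings deserve a look, and the drawings alone decide nothing about energies.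

Three things have to be known. Where does each saddle point stand against the separated molecules? Does the energy of the whole reaction differ from member to member? And does the structure at the saddle point differ?

Energies need a convention, and here it is: unless something else is named, an energy here is an electronic energy at ωB97M-V/def2-TZVP on geometries from B3LYP-D3(BJ)/def2-SVP in the gas phase, and a barrier is counted from the separated molecules. Does the halogen's place show up when a chlorine one carbon removed is set beside a fluorine next door? The barrier in electronic energy above the separated molecules at ωB97M-V/def2-TZVP//B3LYP-D3(BJ)/def2-SVP in the gas phase for the 3-chlorophenyl member, -1.3 kcal/mol, and that for the 2-fluorophenyl member, -2.3 kcal/mol, are about the same. And when the element changes while the place stays across the ring? The barrier in electronic energy above the separated molecules at ωB97M-V/def2-TZVP//B3LYP-D3(BJ)/def2-SVP in the gas phase for the 4-bromophenyl member, -0.9 kcal/mol, and that for the 4-chlorophenyl member, -0.8 kcal/mol, are about the same. One member is still open, and the calculation puts it at a barrier for the 3-fluorophenyl member of -1.2 kcal/mol in electronic energy above the separated molecules at ωB97M-V/def2-TZVP//B3LYP-D3(BJ)/def2-SVP in the gas phase.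

How wide is the whole spread? The five members cover a range of 1.5 kcal/mol between the lowest and the highest value of the barrier in electronic energy above the separated molecules at ωB97M-V/def2-TZVP//B3LYP-D3(BJ)/def2-SVP in the gas phase in the series. A careful reader also asks for the same spread from the energies of the geometry optimisation, and that comes to a range of 2.0 kcal/mol between the lowest and the highest value of the barrier in electronic energy above the separated molecules at B3LYP-D3(BJ)/def2-SVP in the gas phase in the series.

Now one other quantity at a time, beginning with the energy of the complete reaction. Do the five products, each with its new ring, differ in the energy released on forming them? In rising order of the reaction energy in electronic energy between the separate, relaxed molecules of the two sides at ωB97M-V/def2-TZVP//B3LYP-D3(BJ)/def2-SVP in the gas phase: the 2-fluorophenyl member, -88.3 kcal/mol, and the 3-chlorophenyl member, -87.9 kcal/mol, and the 3-fluorophenyl member, -87.9 kcal/mol, and the 4-bromophenyl member, -87.7 kcal/mol, and the 4-chlorophenyl member, -87.6 kcal/mol, about the same.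

Next comes the saddle point itself. How far have the new bonds come there? Any answer requires a definition: the bond orders are of Wiberg's kind, in the IAO basis, at B3LYP-D3(BJ)/def2-SVP. As for its place on the path, the transition state is early in all five members. What about each forming bond in a single case? C1-C5 stands at 17% of its change in bond order at the transition state of the 3-chlorophenyl member, and C2-C3 stands at 11% of its change in bond order. Does the mean differ between two members with different halogens at different places? The two forming bonds have made 14% of their change in bond order on average at the transition state of the 2-fluorophenyl member, and the two forming bonds have made 15% of their change in bond order on average at the transition state of the 4-chlorophenyl member.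

A bond order is one measure, and a distance is another. The forming bond to the carbon that bears the aryl ring is the one to check. The optimised structures have C2-C3 at 2.67 Å at the transition state of the 2-fluorophenyl member and C2-C3 at 2.66 Å at the transition state of the 4-chlorophenyl member.

Last, how evenly do the two new bonds change? The calculation assigns a synchronicity of 0.77 at the transition state of the 3-chlorophenyl member, a synchronicity of 0.78 at the transition state of the 2-fluorophenyl member and a synchronicity of 0.79 at the transition state of the 4-chlorophenyl member.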